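Notes to self on a silyl group that changes carbon. Start from the drawing: `O=C/[CH:9]=[CH:6]/[CH2:1][Si:4](F)(F)F>>O=C[C@@H:9]([CH:6]=[CH2:1])[Si:4](F)(F)F`. On the left, Si4 carries three fluorines and sits on C1, a methylene carbon. Next to C1 stands C6, and C6 is double-bonded to C9, which bears one hydrogen and the carbonyl group of an aldehyde. On the right, Si4 sits on C9, the aldehyde group stays on C9, and C1 and C6 make up a vinyl group. C9 now has four different substituents, and the product is drawn as one enantiomer, `C=C[C@H](C=O)[Si](F)(F)F`. Neither side has a ring, and nothing carries a formal charge.

Read as bonds: Si4-C9 forms and Si4-C1 breaks. C1-C6 rises to a double bond and C6-C9 drops to a single bond. As drawn, from left to right, this step is a 1,3-silyl shift of an allylsilane.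

The saddle point and the minima on both sides were optimised at B3LYP-D3(BJ)/def2-SVP in gas phase, and in the transition state the aldehyde's carbonyl group is s-cis to the reacting C6-C9 double bond. Every other level in these notes is a single point on those geometries. Open questions for later me: what does it cost to carry Si4 from C1 over to C9? How far does that number differ from level to level, and in which direction?

For the bookkeeping, unless something else is named, an energy here is an electronic energy at B3LYP-D3(BJ)/def2-SVP in the gas phase and a barrier is counted from the reactant at its lowest located minimum.

Shifts come first, starting with a change of functional on the same basis set. From B3LYP-D3(BJ)/def2-SVP to B3LYP/def2-SVP//B3LYP-D3(BJ)/def2-SVP the barrier, counted from the reactant at its lowest located minimum, rises by 1.6 kcal/mol; both barriers are in electronic energy in the gas phase. Now a second functional, again on that basis set. From B3LYP-D3(BJ)/def2-SVP to ωB97X-D/def2-SVP//B3LYP-D3(BJ)/def2-SVP the barrier, counted from the reactant at its lowest located minimum, moves by 0.3 kcal/mol: the two values count as about the same; both barriers are in electronic energy in the gas phase. Then the other way round, with the functional kept and the basis set exchanged. From B3LYP-D3(BJ)/def2-SVP to B3LYP-D3(BJ)/6-31G(d)//B3LYP-D3(BJ)/def2-SVP the barrier, counted from the reactant at its lowest located minimum, rises by 1.1 kcal/mol; both barriers are in electronic energy in the gas phase.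

Now the heights themselves, in the same order. The starting value for those shifts is a barrier of 43.1 kcal/mol at B3LYP-D3(BJ)/def2-SVP in the gas phase, in electronic energy, above the reactant at its lowest located minimum. Next in line, the calculation puts the step at a barrier of 44.7 kcal/mol at B3LYP/def2-SVP//B3LYP-D3(BJ)/def2-SVP in the gas phase, in electronic energy, above the reactant at its lowest located minimum. The second functional brings a barrier of 43.4 kcal/mol at ωB97X-D/def2-SVP//B3LYP-D3(BJ)/def2-SVP in the gas phase, in electronic energy, above the reactant at its lowest located minimum. The sequence closes with a barrier of 44.2 kcal/mol at B3LYP-D3(BJ)/6-31G(d)//B3LYP-D3(BJ)/def2-SVP in the gas phase, in electronic energy, above the reactant at its lowest located minimum.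

What separates the two ends of the step? The starting entry here is a reaction energy of 6.1 kcal/mol at B3LYP-D3(BJ)/def2-SVP in the gas phase, in electronic energy, between the reactant and the product, each at its lowest located minimum. Next comes a reaction energy of 7.6 kcal/mol at B3LYP/def2-SVP//B3LYP-D3(BJ)/def2-SVP in the gas phase, in electronic energy, between the reactant and the product, each at its lowest located minimum. The second functional brings a reaction energy of 5.9 kcal/mol at ωB97X-D/def2-SVP//B3LYP-D3(BJ)/def2-SVP in the gas phase, in electronic energy, between the reactant and the product, each at its lowest located minimum. The closing entry is a reaction energy of 6.5 kcal/mol at B3LYP-D3(BJ)/6-31G(d)//B3LYP-D3(BJ)/def2-SVP in the gas phase, in electronic energy, between the reactant and the product, each at its lowest located minimum.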